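Start at the reactant end of the path, before any bond has started to change. The step as drawn is `O=[c:4]1[o:8][n:5][c:7](-[c:6]2ccc(-c3ncco3)nc2)[o:9]1>>O=[C:4]=[O:8].c1coc(-c2cc[c:6]([N:5]=[C:7]=[O:9])cn2)n1`. The step drawn here, read from left to right, is a loss of carbon dioxide from a dioxazolone to an isocyanate (the Lossen type).

What is the reactant? It is `O=c1onc(-c2ccc(-c3ncco3)nc2)o1`, a chain of three rings: a dioxazolone ring joined to a pyridine ring, and that pyridine ring joined to an oxazole ring. The dioxazolone ring has five members: two carbons, two oxygens and one nitrogen.

How are the atoms of that ring linked? Going round from the carbonyl carbon, C4 is bonded to O8, O8 to N5, N5 to C7, C7 to O9, and O9 back to C4. So C4 lies between the two ring oxygens and also carries the carbonyl oxygen outside the ring.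

What do the other reacting atoms bear? N5 has no substituent, and its two neighbours are O8 and C7. C7 carries the pyridine ring through C6, a ring carbon of the pyridine. Both ring neighbours of C6 are carbons with one hydrogen each, and one of them stands next to the pyridine nitrogen. The oxazole ring sits on the pyridine carbon opposite C6, which is also bonded to the pyridine nitrogen.

What comes out at the other end? There are two molecules. One is carbon dioxide, `O=[C:4]=[O:8]`, built from C4, O8 and the carbonyl oxygen. The other is `[O:9]=[C:7]=[N:5][c:6]1ccc(-c2ncco2)nc1`, the isocyanate, in which the pyridine and oxazole rings stand as they did in the reactant and the chain of C6, N5, C7 and O9 hangs from the pyridine ring.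

Which bonds change? One bond forms and three break. C6-N5 forms. C6-C7 breaks, N5-O8 breaks and C4-O9 breaks. The dioxazolone ring is opened in two places, and the pyridine ring moves from C7 to N5. C7-O9 rises to a double bond, and O8-C4 rises to a double bond.

Energies are electronic, at B3LYP-D3(BJ)/def2-SVP in the gas phase, counted from the minimum at the reactant end of the path; how far a bond has come means the share made of its change in Wiberg bond order between the path's two ends. The barrier comes to 41.8 kcal/mol, the reaction energy to -46.8 kcal/mol. At the saddle point C6-N5 measures 2.15 Å (bond order 0.16), C6-C7 measures 1.52 Å (bond order 0.86), N5-O8 measures 1.93 Å (bond order 0.35) and C4-O9 measures 2.14 Å (bond order 0.19). 45%: so far, on the mean, the four forming and breaking bonds have come at the saddle point; over 239 steps of the class, computed alike, the median is 45%, and the middle eight tenths run from 44% to 46%: this step lies at that median. Up to a reaction energy of -46.1 kcal/mol, their median, these steps make up the more downhill half, with saddle points at a median of 45%; the other half at 45%: within a point of each other: in this class the two halves do not part; this step is of the more downhill half. Three classes computed alike, in the order of their median reaction energies, each with that median and with the median of how far the bonds have come at its saddle points: this step's class, 239 steps: -46.1 kcal/mol, 45%; a hetero-Diels-Alder reaction of a diene with a heterodienophile, 617 steps: -15.4 kcal/mol, 43%; a loss of carbon monoxide from a furan-2,3-dione to an alpha-oxoketene, 307 steps: +19.0 kcal/mol, 68%. In this step's class the bonds have come within one point of the class's median in eight of ten or more of the steps: so much to allow for on a next step of the class.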